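On seeing `C[Si](C)(C)[N:9]=[N+:1]=[N-:2].N#C[C:7](C#N)=[CH2:5]>>C[Si](C)(C)[N:9]1[N:1]=[N:2][CH2:5][C:7]1(C#N)C#N`, the forecaster reasoned that the two cyano groups on C7 would make C5 the site for nucleophilic attack and leave C7 able to carry negative charge. The step drawn here, read from left to right, is a 1,3-dipolar cycloaddition of an azide to an alkene. Partner A is `C[Si](C)(C)[N:9]=[N+:1]=[N-:2]`, which bears N1, N2 and N9, and partner B is `[CH2:5]=[C:7](C#N)C#N`, which bears C5 and C7. Two bonds form, N9-C7 and N2-C5, and the ring of the product `C[Si](C)(C)[N:9]1[N:1]=[N:2][CH2:5][C:7]1(C#N)C#N` holds five atoms: N9, N1, N2, C5 and C7, with the silyl group on N9 and both cyano groups on C7.

It mistook the terminal nitrogen N2 for the nucleophilic end of partner A (in an azide that end is the substituted nitrogen, here N9) and reasoned that N2 would attach to C5. The silyl group on N9 was thought to raise the filled donor orbital of partner A. The silyl group should also stand in the way of N9-C7 at a carbon already bearing two cyano groups. The forecaster inferred that the two forming bonds should be very unequal at the transition state, with N2-C5 fairly advanced and N9-C7 long. The two cyano groups should lower the empty orbital of partner B markedly and should thereby ease the climb from the complex. The forecaster reasoned that the change of two pi bonds into two sigma bonds would release much energy. That should place the transition state early along the path.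

The path runs in one stage, through a saddle point with a single imaginary frequency of 438i cm-1. Turning to the bond from the substituted nitrogen, the optimised structure has N9-C7 at 2.23 Å at the transition state, set against N9-C7 at 1.48 Å at the product end of the path. The blind forecast of 2.60 Å for N9-C7 at the transition state came out 0.37 Å too long. For the bond from the terminal nitrogen to the methylene carbon, the same comparison sets N2-C5 at 1.84 Å beside N2-C5 at 1.47 Å at the product end of the path. The blind forecast of 2.05 Å for N2-C5 at the transition state came out 0.21 Å too long.

For the energies, here the level is ωB97M-V/def2-TZVP//B3LYP-D3(BJ)/def2-SVP in the gas phase, energies are told in electronic energy and a barrier is measured from the complex of the two partners, save where something else is named. The climb can be split into the cost of bending each partner and the attraction between the two bent partners. The 25.8 kcal/mol of electronic energy to distort partner A, the 11.9 kcal/mol of electronic energy to distort partner B and the electronic interaction energy of -27.3 kcal/mol between them add up to the barrier of 10.4 kcal/mol in electronic energy above the separated molecules at B3LYP-D3(BJ)/def2-SVP in the gas phase. The calculation then arrives at a 23.9 kcal/mol barrier at ωB97M-V/def2-TZVP//B3LYP-D3(BJ)/def2-SVP in the gas phase, in electronic energy, above the complex of the two partners. The blind forecast of 12.0 kcal/mol for the barrier in electronic energy above the complex of the two partners at ωB97M-V/def2-TZVP//B3LYP-D3(BJ)/def2-SVP in the gas phase came out 11.9 kcal/mol too low. The path closes with a -12.2 kcal/mol reaction energy at ωB97M-V/def2-TZVP//B3LYP-D3(BJ)/def2-SVP in the gas phase, in electronic energy, between the minima at the two ends of the path.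

There remains the question of where the saddle point stands along the path, and for this, bond orders are Wiberg bond orders in the IAO basis and charges are IAO charges, at B3LYP-D3(BJ)/def2-SVP. The two new bonds carry an N9-C7 bond order of 0.28 at the transition state and an N2-C5 bond order of 0.56. Among the bonds already present in the partners, the same structure has an N9-N1 bond order of 1.58, an N1-N2 bond order of 1.94 and a C7-C5 bond order of 1.32. Charge has passed between the molecules at this point: partner A has given up 0.14 e of charge at the transition state, and partner B has taken up 0.14 e of charge at the transition state. In terms of progress, N9-C7 stands at 29% of its change in bond order at the transition state, and N2-C5 stands at 54% of its change in bond order. On average the two forming bonds stand at 42% of their change in bond order, with a synchronicity of 0.70 at the transition state. The blind forecast that the transition state would be early does not hold: the saddle point is central.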